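`[H]/N=[C:6](/C)[N:7](N)N.C[CH2:5]C`

Notes to self, on the ring of four reacting atoms at the saddle point, C5, C6, N7 and H5, in the reaction `[H]/N=[C:6](/C)[N:7](N)N.C[CH2:5]C>>[H]/N=[C:6](/C)[CH:5](C)C.N[NH:7]N`. The steps classed with this one are steps that start from two molecules, taken from a public data set and computed anew; they share one pattern of bonds with it: a carbon-carbon bond forms, a hydrogen-nitrogen bond forms, a carbon-hydrogen bond breaks and a carbon-nitrogen bond breaks. The sorting looks at the changing bonds and at which of them share an atom, at nothing beyond in the molecules; the members hold up to 10 non-hydrogen atoms.

One molecule is built around C6. This carbon bears a methyl group, a double bond to an imine nitrogen with its one hydrogen, and a single bond to N7. N7 in turn bears two amino groups and is the middle atom of a chain of three nitrogens. The other molecule is propane, and C5 is its middle carbon: C5 bears two methyl groups, the hydrogen H5 and one further hydrogen.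

Two bonds break and two form, all in the same step. C5-H5 breaks and H5-N7 forms, and N7-C6 breaks and C5-C6 forms. Each of the four reacting atoms has a share in exactly two of these changes: C5 gives up H5 and takes C6, while N7 gives up C6 and takes H5. New in the products are those two bonds: C6 now bears an isopropyl group, joined through C5, where the chain of nitrogens stood, and N7 now bears the former H5 as the middle atom of triazane, `NNN`.

The two barriers told here count from the separated molecules; in this class two molecules meet at the saddle point; all at B3LYP-D3(BJ)/def2-SVP, geometries and harmonic frequencies too, as ideal gases at 298.15 K and 1 atm each. To the electronic barrier are added the changes in zero-point energy and thermal enthalpy and the entropy term, which is minus the temperature times the change in entropy. In electronic energy the barrier is 80.0 kcal/mol, in free energy 89.8 kcal/mol: this step's correction comes to +9.8 kcal/mol. Two molecules become one unit at the saddle point, so free motion turns into vibration: the entropy term alone comes to +12.2 kcal/mol. In the 130 steps counted for this class the median correction is +9.7 kcal/mol, four in five from +8.3 kcal/mol to +11.2 kcal/mol; this step's correction lies inside that range. To estimate a further step of this class, add 9.7 kcal/mol to its electronic barrier and expect to be within 1.5 kcal/mol, as for at least four in five counted steps. Tried on this step: 80.0 kcal/mol and 9.7 kcal/mol add up to 89.7 kcal/mol; the calculation gives 89.8 kcal/mol: 0.1 kcal/mol off, inside the margin.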